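`C[C@H:3]1[CH:6]=[CH:5][CH2:2][O:1][S@:7]1=O`

Notes to self, starting from the atoms as drawn. C3 carries a methyl group and one hydrogen, and it is bonded to S7 and to C6. S7 carries an exocyclic oxo oxygen, besides its bonds to C3 and O1. C2 is a plain methylene, bonded to O1 and C5. C5 and C6 each carry one hydrogen and share the carbon-carbon double bond of the ring. O1 bridges C2 and S7 and carries nothing else. So the methyl group on C3 is the one substituent on the carbon framework, and the oxo oxygen is the one extra atom on sulfur. The drawing also gives two stereocentres, C3 and S7.

The whole step as drawn: `C[C@H:3]1[CH:6]=[CH:5][CH2:2][O:1][S@:7]1=O>>C/[CH:3]=[CH:6]\[CH:5]=[CH2:2].O=[S:7]=[O:1]`.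

The step drawn here, read from left to right, is a retro-hetero-Diels-Alder loss of sulfur dioxide from a sultine to a diene.

Walking round the drawn ring of the reactant gives C3, C6, C5, C2, O1, S7, six atoms, closing back on C3. Two bonds break: C3-S7 and C2-O1. C3 parts from sulfur, C2 from oxygen. The two carbons differ as drawn: C3 bears the methyl group, and C2 is the unsubstituted methylene. C6 is the neighbour of C3, and C5 is the neighbour of C2, so the double bond C6-C5 sits one atom away from each carbon end of the breaking bonds.

The ring is cut into two fragments. S7, O1 and the oxo oxygen leave as sulfur dioxide. C3, C6, C5 and C2 stay joined as a chain, with the methyl group on C3, and this chain is the diene. The bonding inside each fragment is rearranged as well. C3-C6 rises to a double bond. C5-C2 rises to a double bond. C6-C5 drops to a single bond. O1-S7 rises to a double bond. The diene is drawn Z at C3-C6, and C2 ends up as its terminal methylene. Both stereocentres of the drawing are gone in the products. At the saddle point the reacting atoms form a ring of six atoms, and the shape is exo.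

A bond's progress is the share made of its change in Wiberg bond order from end to end of the path; the energies, electronic, in the gas phase, at B3LYP-D3(BJ)/def2-SVP, count from the minimum at the reactant end of the path. 23.5 kcal/mol is the barrier, +8.4 kcal/mol the reaction energy. At the saddle point C3-S7 measures 2.47 Å (bond order 0.35) and C2-O1 measures 1.89 Å (bond order 0.46). The 276 steps of its class, computed alike, have a median of 55% for how far the two breaking bonds have come at the saddle point, and eight of ten lie between 53% and 57%; here it is 56% on the mean: this step lies at the upper edge of that span, within a point of its end. Up to a reaction energy of +7.3 kcal/mol, their median, these steps make up the less uphill half, with saddle points at a median of 54%; the other half at 56%: in this class the bonds have come less far at the saddle points of the less uphill steps; this step is of the more uphill half. Beside two other classes computed alike, from the most downhill on, each with its median reaction energy and the median of how far the bonds have come at its saddle points: 376 steps of the kind a retro-Diels-Alder loss of dinitrogen from the bicyclic adduct of an azine and an alkene: -35.3 kcal/mol, 39%; 54 steps of the kind a 1,4-shift of a hydrogen from the syn alkyl group of a carbonyl oxide to its end oxygen: -17.3 kcal/mol, 44%; this step's own class, 276 steps: +7.3 kcal/mol, 55%. Within 2 points of the median of this step's class: there lie eight of ten or more of its steps, and so much a next step of the class has to allow for; less far the less uphill that next step is.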